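`[H]/N=[CH:1]\[C:5](C)=[N:7]\C`

To make N7-H1 and break C1-H1 in `[H]/N=[CH:1]\[C:5](C)=[N:7]\C>>C[NH:7][C:5](C)=[C:1]=N`, what has to change in the molecule, and how far and which way is the barrier of the step corrected? Sorted by what happens to the bonds, this step stands with steps that start from one molecule, from two public data sets, recomputed at one level, in which likewise a hydrogen-nitrogen bond forms, a carbon-hydrogen bond breaks, a carbon-carbon single bond becomes a double bond and a carbon-nitrogen double bond becomes a single bond. Of a structure only the changing bonds, and which of them have an atom in common, decide on membership; 8 non-hydrogen atoms is the largest member's size. The reactant is an open-chain diimine in which two carbon-nitrogen double bonds flank the central bond C5-C1. C1 is the carbon of the terminal imine unit: it bears the hydrogen H1 and is doubly bonded to an unlabelled nitrogen that carries a hydrogen of its own. C5 carries a methyl group and is doubly bonded to N7, whose other substituent is another methyl group. H1 and N7 therefore stand on neighbouring carbons, C1 and C5. Four bonds change: C1-H1 breaks, N7-H1 forms, C5-C1 rises to a double bond and C5-N7 drops to a single bond. At the saddle point the reacting atoms C1, C5, N7 and H1 form a ring of four atoms. The product is a ketenimine. In it C1 bears two double bonds, one to C5 and one to the unlabelled nitrogen, and N7 is an amine nitrogen bearing the former H1, its methyl group and C5. The two barriers are taken from the minimum at the reactant end of the path; one level serves throughout, B3LYP-D3(BJ)/def2-SVP in the gas phase, for geometries and harmonic frequencies too; in this class one molecule passes through the saddle point. The zero-point energy is the vibrational energy left at absolute zero; the saddle point's share less the starting point's is added to the electronic barrier. A correction of -3.9 kcal/mol leads from this step's barrier of 63.8 kcal/mol in electronic energy to 59.9 kcal/mol with zero-point energy. Four in five of 89 counted steps of the class show a correction from -4.6 kcal/mol to -3.7 kcal/mol, median -4.1 kcal/mol; this step's correction lies inside that range. A margin of 0.5 kcal/mol around the electronic barrier less 4.1 kcal/mol took in at least four in five of these steps: keep it for a further step. 63.8 kcal/mol less 4.1 kcal/mol leaves 59.7 kcal/mol; computed: 59.9 kcal/mol; the gap, 0.2 kcal/mol, lies inside the margin.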